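`C/[N:8]=[CH:1]/[CH:2]=[C:6](/C(F)F)[O:3][SiH:4](C)C`

A sceptic asks of any quoted barrier what exactly was counted, so the structures come first. In the reactant, a silicon atom, Si4, bears one hydrogen and two methyl groups and stands on O3. O3 stands on C6, which also carries the difluoromethyl group. C6 is double-bonded to C2, C2 is joined to C1, and C1 is double-bonded to N8, which bears a methyl group. The reaction as drawn is `C/[N:8]=[CH:1]/[CH:2]=[C:6](/C(F)F)[O:3][SiH:4](C)C>>C[N:8](/[CH:1]=[CH:2]\[C:6](C(F)F)=[O:3])[SiH:4](C)C`. As drawn, from left to right, this step is a 1,5-shift of a silyl group from oxygen to nitrogen.

N8-Si4 forms and O3-Si4 breaks. In the drawing, C1-C2 and C6-O3 each rise to a double bond, while N8-C1 and C2-C6 each drop to a single bond.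

How high is the saddle point that separates the two ends? Which kind of energy does that number use, and where does its count begin? The convention comes before any value: the level is ωB97M-V/def2-TZVP//B3LYP-D3(BJ)/def2-SVP in the gas phase and the energies are given in electronic energy, unless something else is named; a barrier is counted from the reactant at its lowest located minimum. On that footing, the calculation finds a barrier of 4.9 kcal/mol in electronic energy above the reactant at its lowest located minimum at ωB97M-V/def2-TZVP//B3LYP-D3(BJ)/def2-SVP in the gas phase.

What changes once the molecule's vibrations enter the count? Zero-point energy is the vibrational energy that a molecule retains even at absolute zero. With this term, the saddle point stands at a barrier of 5.5 kcal/mol in electronic energy with zero-point energy above the reactant at its lowest located minimum at ωB97M-V/def2-TZVP//B3LYP-D3(BJ)/def2-SVP in the gas phase.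

What does enthalpy make of the same saddle point? The answer is a barrier of 4.7 kcal/mol in enthalpy above the reactant at its lowest located minimum at ωB97M-V/def2-TZVP//B3LYP-D3(BJ)/def2-SVP in the gas phase.

And free energy? The computed value is a barrier of 6.9 kcal/mol in free energy (harmonic, 1 atm) above the reactant at its lowest located minimum at ωB97M-V/def2-TZVP//B3LYP-D3(BJ)/def2-SVP in the gas phase. The same kind of shift can be read at the geometry level: going from electronic energy to free energy (harmonic, 1 atm) at B3LYP-D3(BJ)/def2-SVP in the gas phase raises the barrier, counted from the reactant at its lowest located minimum, by 2.0 kcal/mol.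

The low modes need their own check, since a treatment has to be chosen for them. The treatment after Grimme brings a barrier of 6.6 kcal/mol in free energy (low modes after Grimme, 1 atm) above the reactant at its lowest located minimum at ωB97M-V/def2-TZVP//B3LYP-D3(BJ)/def2-SVP in the gas phase.

What of the standard state? For the harmonic treatment, the calculation has a barrier of 6.9 kcal/mol in free energy (harmonic, 1 M) above the reactant at its lowest located minimum at ωB97M-V/def2-TZVP//B3LYP-D3(BJ)/def2-SVP in the gas phase. For the treatment after Grimme, it has a barrier of 6.6 kcal/mol in free energy (low modes after Grimme, 1 M) above the reactant at its lowest located minimum at ωB97M-V/def2-TZVP//B3LYP-D3(BJ)/def2-SVP in the gas phase.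

One question remains about the barrier: from where is it counted? The minimum at the reactant end of the path is a starting point of its own, and from it the climb comes to a barrier of 4.9 kcal/mol in electronic energy above the minimum at the reactant end of the path at ωB97M-V/def2-TZVP//B3LYP-D3(BJ)/def2-SVP in the gas phase.

Where does the step lead? The step has a reaction energy in electronic energy between the minima at the two ends of the path at B3LYP-D3(BJ)/def2-SVP in the gas phase that comes to -0.3 kcal/mol. The step shows a reaction energy in electronic energy between the minima at the two ends of the path at ωB97M-V/def2-TZVP//B3LYP-D3(BJ)/def2-SVP in the gas phase that comes to 1.1 kcal/mol.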